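The bonds to be made in `C/[CH:1]=[CH:4]/[CH:7]=[CH:3]/COC/[CH:9]=[CH:8]/F>>C[C@@H:1]1[CH:4]=[CH:7][C@@H:3]2COC[C@@H:9]2[C@H:8]1F` are C1-C8 and C3-C9. Nothing breaks outright: C1-C4, C7-C3 and C8-C9 each drop to a single bond, and C4-C7 rises to a double bond. C1 carries the methyl group and C8 the fluorine, while a chain of methylene, oxygen and methylene links C3 to C9. In the product, C1, C4, C7, C3, C9 and C8 make up a six-membered ring, and C3 and C9 also belong to a five-membered ring that holds the oxygen. The step drawn here, read from left to right, is an intramolecular Diels-Alder reaction.

The saddle point, which has the cis shape, and the minima on both sides were optimised at B3LYP-D3(BJ)/def2-SVP, and every other level in this discussion is a single point on those geometries. How high is the barrier at the geometry's own level? What does each other level give for the same structures, and how far does each result stand from the first? What follows is electronic energy at B3LYP-D3(BJ)/def2-SVP in the gas phase, with each barrier counted from the reactant at its lowest located minimum, wherever nothing else is named. For the step itself, the calculation gives a 23.6 kcal/mol barrier above the reactant at its lowest located minimum, in electronic energy at B3LYP-D3(BJ)/def2-SVP in the gas phase.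

Two of the other levels carry no dispersion term. The first of them yields a 29.1 kcal/mol barrier above the reactant at its lowest located minimum, in electronic energy at B3LYP/6-31G(d)//B3LYP-D3(BJ)/def2-SVP in the gas phase. The second yields a 30.1 kcal/mol barrier above the reactant at its lowest located minimum, in electronic energy at B3LYP/def2-SVP//B3LYP-D3(BJ)/def2-SVP in the gas phase. Keeping the dispersion term and changing the basis set brings a 25.7 kcal/mol barrier above the reactant at its lowest located minimum, in electronic energy at B3LYP-D3(BJ)/def2-TZVP//B3LYP-D3(BJ)/def2-SVP in the gas phase. The last level, with its own functional and basis set, gives a 28.3 kcal/mol barrier above the reactant at its lowest located minimum, in electronic energy at ωB97X-D/6-311+G(d,p)//B3LYP-D3(BJ)/def2-SVP in the gas phase.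

Now the reaction energies, taken in the same order. The geometry's own level has a reaction energy that comes to -37.9 kcal/mol between the reactant and the product, each at its lowest located minimum, in electronic energy at B3LYP-D3(BJ)/def2-SVP in the gas phase. Next in the series stands a reaction energy that comes to -33.6 kcal/mol between the reactant and the product, each at its lowest located minimum, in electronic energy at B3LYP/6-31G(d)//B3LYP-D3(BJ)/def2-SVP in the gas phase. The calculation then has a reaction energy that comes to -32.6 kcal/mol between the reactant and the product, each at its lowest located minimum, in electronic energy at B3LYP/def2-SVP//B3LYP-D3(BJ)/def2-SVP in the gas phase. After that comes a reaction energy that comes to -33.2 kcal/mol between the reactant and the product, each at its lowest located minimum, in electronic energy at B3LYP-D3(BJ)/def2-TZVP//B3LYP-D3(BJ)/def2-SVP in the gas phase. The series closes with a reaction energy that comes to -43.2 kcal/mol between the reactant and the product, each at its lowest located minimum, in electronic energy at ωB97X-D/6-311+G(d,p)//B3LYP-D3(BJ)/def2-SVP in the gas phase.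

How far, then, does each barrier stand from the one at the geometry's own level? Beginning with the smallest basis set by name in the series, set against B3LYP-D3(BJ)/def2-SVP, B3LYP/6-31G(d)//B3LYP-D3(BJ)/def2-SVP raises the barrier, counted from the reactant at its lowest located minimum, by 5.5 kcal/mol (this shift includes the effect of dropping the dispersion correction); both barriers are in electronic energy in the gas phase. The dispersion term has a figure of its own: at B3LYP-D3(BJ)/def2-SVP, in electronic energy, the D3(BJ) dispersion term lowers the barrier, counted from the reactant at its lowest located minimum, by 6.5 kcal/mol. Turning to the basis set of the fourth level, set against B3LYP-D3(BJ)/def2-SVP, B3LYP-D3(BJ)/def2-TZVP//B3LYP-D3(BJ)/def2-SVP raises the barrier, counted from the reactant at its lowest located minimum, by 2.1 kcal/mol; both barriers are in electronic energy in the gas phase. For the last level in the series, set against B3LYP-D3(BJ)/def2-SVP, ωB97X-D/6-311+G(d,p)//B3LYP-D3(BJ)/def2-SVP raises the barrier, counted from the reactant at its lowest located minimum, by 4.7 kcal/mol; both barriers are in electronic energy in the gas phase.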